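The bonds to be broken and made are read from the labels of `COC(=O)O[C:1]1=[C:9](C)[C:7](=[O:5])[C:3](=[O:2])[O:6]1>>COC(=O)O[C:1]([C:9](C)=[C:7]=[O:5])=[O:6].[C-:3]#[O+:2]`. As drawn, from left to right, this step is a loss of carbon monoxide from a furan-2,3-dione to an alpha-oxoketene. Two bonds break, O6-C3 and C3-C7, and no bond forms between atoms that start apart. The reactant is a single molecule with a five-membered ring built from C1, C9, C7, C3 and O6. O6 is the ring oxygen, joined to C1 and C3. C3 carries the carbonyl oxygen O2 and C7 carries the carbonyl oxygen O5, and these two carbonyl carbons are neighbours in the ring. C1 and C9 share the ring double bond; C1 also bears the oxygen of a methyl carbonate group, and C9 bears a methyl group. With both of its ring bonds broken, C3 ends bonded to O2 alone, and C3-O2 rises to a triple bond in carbon monoxide. The other product is an open chain. In it O6 is bonded to C1 alone, and O6-C1 rises to a double bond. C9-C1 drops to a single bond, and C7-C9 rises to a double bond, which makes C9, C7 and O5 the new ketene unit. The two barriers told here count from the reactant at its lowest located minimum; in this class one molecule passes through the saddle point; all at B3LYP-D3(BJ)/def2-SVP, geometries and harmonic frequencies too, as an ideal gas at 298.15 K and 1 atm. A free energy of activation holds more than the electronic barrier: the changes in zero-point energy and thermal enthalpy, and the entropy change times minus the temperature. -3.4 kcal/mol: that is the correction of this step, whose barrier is 21.6 kcal/mol in electronic energy and 18.2 kcal/mol in free energy. A lone molecule gives up neither its translation nor much of its rotation on the way up, so the entropy term stays small: -1.4 kcal/mol. 337 steps of the class are counted: their median correction is -4.1 kcal/mol, and four of five run from -4.5 kcal/mol to -3.2 kcal/mol; this step's correction lies inside that range. On a further step of the class take 4.1 kcal/mol off the electronic barrier and keep a margin of 0.9 kcal/mol: that held in at least four of five counted steps. Here: 21.6 kcal/mol less 4.1 kcal/mol leaves 17.5 kcal/mol, against 18.2 kcal/mol computed: 0.7 kcal/mol apart, inside the margin.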